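`CN(C)C(=O)[C:4]#[N+:6][S-:7].CS[CH:1]=[CH2:8]`

Two bonds have to be made in this step: C4-C8 and S7-C1. The reaction as drawn is `CN(C)C(=O)[C:4]#[N+:6][S-:7].CS[CH:1]=[CH2:8]>>CS[C@H:1]1[S:7][N:6]=[C:4](C(=O)N(C)C)[CH2:8]1`. The step drawn here, read from left to right, is a 1,3-dipolar cycloaddition of a nitrile sulfide to an alkene.

The structures settle a good deal by themselves. In the nitrile sulfide, N6 stands between C4 and S7; C4 carries the dimethylamide group and is joined to N6 by a triple bond, while N6 bears the formal positive charge and S7 the formal negative one. In the alkene, C1 carries the methylsulfanyl group and C8 is the methylene end. C4 and S7 are thus the two atoms that take up the two alkene carbons, C4 bonding to C8 and S7 bonding to C1.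

The ring of the drawn product has five atoms, and its formal charges are gone. In that ring C8-C1 drops to a single bond, and C4-N6 is drawn as a double bond. C8 becomes a ring methylene between C4 and C1. C1 ends up bonded to two sulfur atoms, S7 in the ring and the sulfur of the methylsulfanyl group outside it, and it is drawn as a stereocentre. The dimethylamide group stays on C4.

The drawing fixes which atoms end up bonded. The energies along the way have to come from the calculation. In what follows, the level is B3LYP-D3(BJ)/def2-SVP in the gas phase and the energies are given in electronic energy, unless something else is named; a barrier is counted from the complex of the two partners. Throughout, by bond order is meant the Wiberg bond order in the IAO basis, by charge the IAO charge.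

Where along the path does the transition state lie? The transition state comes at 27% of the stretch of the path in which the bonds change. And how far have the bond changes come at that point? Judged by how far the bond changes have come at the transition state, 28% on average (under 40% early, over 60% late), the transition state is early; the per cent of the stretch says where it lies on the way, which is another measure. How high does the transition state stand? The calculation finds a barrier of 10.4 kcal/mol in electronic energy above the complex of the two partners at B3LYP-D3(BJ)/def2-SVP in the gas phase. Beside it stands a barrier of 13.2 kcal/mol in electronic energy above the complex of the two partners at ωB97M-V/def2-TZVP//B3LYP-D3(BJ)/def2-SVP in the gas phase.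

The atoms to watch along the path are C4 with C8 and S7 with C1. 50% into the stretch of the path in which the bonds change, the electronic energy at B3LYP-D3(BJ)/def2-SVP in the gas phase stands at 1.1 kcal/mol above the complex of the two partners; C4-C8 is 1.68 Å long (bond order 0.80), S7-C1 is 2.84 Å long (0.46).

The same two atom pairs, C4 with C8 and S7 with C1, are worth a second look towards the close of the stretch. 97% into that stretch the energy stands at -25.6 kcal/mol; C4-C8 is 1.52 Å long (bond order 0.97), S7-C1 is 2.10 Å long (0.84). At 97% of that stretch the path is not yet at its end: the energy there lies 11.0 kcal/mol above the minimum at the product end of the path. The step as a whole has a reaction energy in electronic energy between the minima at the two ends of the path at B3LYP-D3(BJ)/def2-SVP in the gas phase that comes to -36.6 kcal/mol. For steps of this kind the more reliable ωB97M-V/def2-TZVP puts the reaction energy about 10 kcal/mol lower than B3LYP-D3(BJ)/def2-SVP does, which would make it about -47 kcal/mol for this step.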